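`CC(C)OC[C:8](C)=[O+:4][BH3-:3]`

Let us begin with what is drawn on the left. C8 carries a methyl group and a methylene group, and that methylene leads through an ether oxygen to an isopropyl group. C8 is double-bonded to O4, which carries a formal positive charge. O4 is also bonded to B3, which holds three hydrogens and a formal negative charge. One of those hydrogens is H3. We write the whole step on the board: `CC(C)OC[C:8](C)=[O+:4][BH3-:3]>>CC(C)OC[C@@H:8](C)[O:4][BH2:3]`. As drawn, from left to right, this step is a hydride shift from boron to carbon in the Lewis adduct of a borane and a carbonyl compound. On the right the former H3 stands on C8, and B3 keeps two hydrogens. H3-C8 forms, B3-H3 breaks, and C8-O4 drops to a single bond. Both formal charges are gone from the drawing.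

Before any number goes up, we have three questions. How high is the saddle point of this step? From where do we count it? What do other levels make of the same geometries?

We agree on one convention for the energies: unless the sentence names something else, read every energy as electronic energy at ωB97M-V/def2-TZVP on geometries from B3LYP-D3(BJ)/def2-SVP in the gas phase and every barrier as measured from the reactant at its lowest located minimum. On that count, the step has a barrier that comes to 15.2 kcal/mol in electronic energy above the reactant at its lowest located minimum at ωB97M-V/def2-TZVP//B3LYP-D3(BJ)/def2-SVP in the gas phase.

Now the starting point. The path has a minimum of its own at its reactant end, and we can count from there too. The same saddle point then has a barrier that comes to 13.4 kcal/mol in electronic energy above the minimum at the reactant end of the path at ωB97M-V/def2-TZVP//B3LYP-D3(BJ)/def2-SVP in the gas phase.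

Next we keep the geometries and change the level. The barrier in electronic energy above the reactant at its lowest located minimum in the gas phase, always with the saddle point and the minima on both sides as optimised at B3LYP-D3(BJ)/def2-SVP, comes to 17.3 kcal/mol at B3LYP-D3(BJ)/def2-SVP, 17.7 kcal/mol at B3LYP/6-31G(d), 16.7 kcal/mol at PBE0-D3(BJ)/def2-SVP, 16.6 kcal/mol at ωB97X-D/def2-SVP and 15.2 kcal/mol at ωB97M-V/def2-TZVP. Now we hold each of the other levels up against the one that produced the geometries. With B3LYP-D3(BJ)/def2-SVP as the reference, B3LYP/6-31G(d)//B3LYP-D3(BJ)/def2-SVP moves the barrier, counted from the reactant at its lowest located minimum, by no more than 0.4 kcal/mol, in electronic energy in the gas phase: the two values count as about the same. We move along the board to the next one: with B3LYP-D3(BJ)/def2-SVP as the reference, PBE0-D3(BJ)/def2-SVP//B3LYP-D3(BJ)/def2-SVP moves the barrier, counted from the reactant at its lowest located minimum, by no more than 0.6 kcal/mol, in electronic energy in the gas phase: the two values count as about the same. The third comparison reads the same way on our board: with B3LYP-D3(BJ)/def2-SVP as the reference, ωB97X-D/def2-SVP//B3LYP-D3(BJ)/def2-SVP moves the barrier, counted from the reactant at its lowest located minimum, by no more than 0.7 kcal/mol, in electronic energy in the gas phase: the two values count as about the same.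

Where does the step lead? The step has a reaction energy of -33.3 kcal/mol in electronic energy between the minima at the two ends of the path at ωB97M-V/def2-TZVP//B3LYP-D3(BJ)/def2-SVP in the gas phase. It also has a reaction energy of -33.0 kcal/mol in electronic energy between the minima at the two ends of the path at B3LYP-D3(BJ)/def2-SVP in the gas phase.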